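Follow the step below from the reactant end of its path to the product end, and state how high its barrier is and where its transition state lies.

At the reactant end every bond stands as drawn on the left of `C1CC1[N+:8](=[CH2:9])[O-:2].c1cc(C[C:3]#[CH:7])co1>>c1cc(C[C:3]2=[CH:7][O:2][N:8](C3CC3)[CH2:9]2)co1`. As drawn, from left to right, this step is a 1,3-dipolar cycloaddition of a nitrone to an alkyne.

Take the left side atom by atom. In the nitrone, N8 carries the formal positive charge, a double bond to C9, a single bond to O2 and a three-membered carbon ring. O2 carries the formal negative charge, and C9 is a methylene end. In the alkyne, C3 and C7 are joined by a triple bond. C7 is the terminal carbon and holds one hydrogen, while C3 carries a methylene group that links it to a five-membered ring holding one oxygen atom.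

Now the right side. Two new bonds form, C9-C3 and O2-C7. C9-N8 drops to a single bond, and C3-C7 drops to a double bond. The formal charges on N8 and O2 are gone. The product has a new ring of five atoms. Going round it, one meets O2, N8, C9, C3 and C7. The three-membered ring stays on N8, the methylene group stays on C3, and C7 keeps its hydrogen.

The drawing ends there, and the energies have to come from the calculation. Unless the sentence names something else, read every energy as electronic energy at B3LYP-D3(BJ)/def2-SVP in the gas phase and every barrier as measured from the complex of the two partners. The charges are IAO charges and the bond orders are of Wiberg's kind, in the IAO basis.

On the path, the atoms to look at are C9 and C3, and O2 and C7: once 3% of the stretch of the path in which the bonds change lies behind, the electronic energy at B3LYP-D3(BJ)/def2-SVP in the gas phase has come to 6.9 kcal/mol above the complex of the two partners; C9-C3 measures 2.64 Å (bond order 0.06), O2-C7 measures 2.46 Å (0.07).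

How high is the barrier of this step? The calculation finds a barrier of 16.3 kcal/mol in electronic energy above the complex of the two partners at B3LYP-D3(BJ)/def2-SVP in the gas phase. Right beside it stands a barrier of 19.6 kcal/mol in electronic energy above the complex of the two partners at ωB97M-V/def2-TZVP//B3LYP-D3(BJ)/def2-SVP in the gas phase.

Where does the transition state lie? The transition state comes at 40% of the stretch of the path in which the bonds change. How far have the bond changes come there? Judged by how far the bond changes have come at the transition state, 33% on average (under 40% early, over 60% late), the transition state is early; the per cent of the stretch says where it lies on the way, which is another measure. The path runs in one stage.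

Then the bonds to look at are again C9-C3 and O2-C7: once 73% of the stretch of the path in which the bonds change lies behind, the electronic energy at B3LYP-D3(BJ)/def2-SVP in the gas phase has come to 3.8 kcal/mol below the complex of the two partners; C9-C3 measures 1.71 Å (bond order 0.84), O2-C7 measures 1.81 Å (0.73). At 73% of that stretch the path is not yet at its end: the energy there lies 36.2 kcal/mol above the minimum at the product end of the path. The computed step has a reaction energy of -40.0 kcal/mol in electronic energy between the minima at the two ends of the path at B3LYP-D3(BJ)/def2-SVP in the gas phase.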